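Which way round do `O=C=C(Cl)Cl` and `C#CC(C)(C)Br` join, and how do the two ways differ?

Both ways start from the same pair of molecules, and both build a four-membered ring. Let us label the atoms that matter. In `O=[C:1]=[C:5](Cl)Cl`, C1 is the carbonyl carbon and C5 is the carbon with the two chlorines. In `CC(C)(Br)[C:6]#[CH:2]`, C2 is the alkyne carbon with the hydrogen, and C6 is the alkyne carbon joined to the carbon that bears the bromine and the two methyl groups. On either way C5-C1 drops to a single bond, and each product has a double bond between C2 and C6, where the alkyne has a triple bond. Each way also forms two new bonds, one to C1 and one to C5.

The fork lies in which alkyne carbon meets which ketene carbon. On the unsubstituted carbon to carbonyl carbon path, drawn as `O=[C:1]=[C:5](Cl)Cl.CC(C)(Br)[C:6]#[CH:2]>>CC(C)(Br)[C:6]1=[CH:2][C:1](=O)[C:5]1(Cl)Cl`, C1-C2 forms and C5-C6 forms. Its product, `CC(C)(Br)C1=CC(=O)C1(Cl)Cl`, has the carbonyl carbon bonded to the ring carbon with the hydrogen. On the substituted carbon to carbonyl carbon path, drawn as `O=[C:1]=[C:5](Cl)Cl.CC(C)(Br)[C:6]#[CH:2]>>CC(C)(Br)[C:6]1=[CH:2][C:5](Cl)(Cl)[C:1]1=O`, C1-C6 forms and C5-C2 forms. Its product, `CC(C)(Br)C1=CC(Cl)(Cl)C1=O`, has the carbonyl carbon bonded to the ring carbon with the side chain, and the two chlorines sit on the carbon beside the ring carbon with the hydrogen.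

That leaves several open questions. How far have the new bonds come at each transition state, and which of each pair has come further? How high is each barrier? And where do the two transition states differ?

We need one definition for the bonds and charges: by bond order is meant the Wiberg bond order in the IAO basis, by charge the IAO charge, at B3LYP-D3(BJ)/def2-SVP.

Start with the path to `CC(C)(Br)[C:6]1=[CH:2][C:1](=O)[C:5]1(Cl)Cl`. Which of its two new bonds has come further? At the transition state of the unsubstituted carbon to carbonyl carbon path, C1-C2 is further along than C5-C6. And how far have they come? The two forming bonds have made 24% of their change in bond order on average at the transition state of the unsubstituted carbon to carbonyl carbon path.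

Now take the path to `CC(C)(Br)[C:6]1=[CH:2][C:5](Cl)(Cl)[C:1]1=O` and ask the same two questions. At the transition state of the substituted carbon to carbonyl carbon path, C1-C6 is further along than C5-C2. As for the distance covered, the two forming bonds have made 34% of their change in bond order on average at the transition state of the substituted carbon to carbonyl carbon path.

Where do these points lie along their paths? The transition state is early in both paths.

Now for the heights. Energies are given in electronic energy at ωB97M-V/def2-TZVP//B3LYP-D3(BJ)/def2-SVP in the gas phase and a barrier is counted from the separated molecules, unless something else is named. Setting one path beside the other, going from the substituted carbon to carbonyl carbon path to the unsubstituted carbon to carbonyl carbon path lowers the barrier in electronic energy above the separated molecules at ωB97M-V/def2-TZVP//B3LYP-D3(BJ)/def2-SVP in the gas phase by 4.0 kcal/mol, from 18.1 kcal/mol to 14.1 kcal/mol. With both barriers in hand, the unsubstituted carbon to carbonyl carbon path is favoured over the substituted carbon to carbonyl carbon path, of the paths computed.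

Do the products tell the two paths apart? Turning to them, the reaction energy in electronic energy between the separate, relaxed molecules of the two sides at ωB97M-V/def2-TZVP//B3LYP-D3(BJ)/def2-SVP in the gas phase on the substituted carbon to carbonyl carbon path, -57.7 kcal/mol, and that on the unsubstituted carbon to carbonyl carbon path, -57.2 kcal/mol, are about the same.

That brings us back to the transition states. How evenly do the two forming bonds share the work on each path? The synchronicity at the transition state of the unsubstituted carbon to carbonyl carbon path, 0.30, is smaller than that at the transition state of the substituted carbon to carbonyl carbon path, 0.42.

Next come the ketene carbons, each set beside itself on the other path. The charge on C5 at the transition state of the unsubstituted carbon to carbonyl carbon path, -0.22 e, is more negative than that at the transition state of the substituted carbon to carbonyl carbon path, -0.18 e. For the carbonyl carbon, the charge on C1 at the transition state of the substituted carbon to carbonyl carbon path, 0.30 e, and that at the transition state of the unsubstituted carbon to carbonyl carbon path, 0.32 e, are about the same.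

And the alkyne carbons? They carry -0.17 e on C2 at the transition state of the unsubstituted carbon to carbonyl carbon path and 0.09 e on C6. On the other path, C2 and C6 carry -0.08 e on C2 at the transition state of the substituted carbon to carbonyl carbon path and 0.02 e on C6.

How do the two barriers look with the method that produced the geometries? The barrier in electronic energy above the separated molecules at B3LYP-D3(BJ)/def2-SVP in the gas phase on the substituted carbon to carbonyl carbon path, 11.4 kcal/mol, is higher than that on the unsubstituted carbon to carbonyl carbon path, 7.9 kcal/mol.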